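`C[C:9]([O:6][CH2:4][CH:5]=[CH2:2])=[S:1]>>C[C:9](=[O:6])[S:1][CH2:2][CH:5]=[CH2:4]`

`c1ccc([C:9]([O:6][CH2:4][CH:5]=[CH2:2])=[S:1])cc1>>c1ccc([C:9](=[O:6])[S:1][CH2:2][CH:5]=[CH2:4])cc1`

One class holds both reactions shown: taken from left to right as drawn, either one is a [3,3] rearrangement of an O-allylic thiono compound to the S-allylic thiolo compound, drawn as one step.

The single change between the two structures is the group on C9: the methyl member has a methyl group there, and the phenyl member has a phenyl group. A synthetic chemist reads the rest of the drawing the same way for both members. What goes in, on the left-hand side of each reaction, is the thiono compound, with its allyl chain on oxygen O6 and with sulfur S1 as the doubly bonded atom on C9. What comes out, on the right-hand side, is the thiolo compound, with the chain on S1 and with O6 as the doubly bonded atom. The right-hand side has the new bond S1-C2, which the left-hand side lacks, and O6-C4 is gone. C9-O6 rises to a double bond, and S1-C9 drops to a single bond. In the chain, C4-C5 rises to a double bond, and C5-C2 drops to a single bond. C2 is the methylene end of the chain on the left-hand side, and C4 is that end on the right-hand side. The methyl or phenyl group sits on C9 on each side. C9 is itself an atom whose bonds change, those to S1 and O6, and it stands next to these two atoms, which hold the bond that forms and the bond that breaks.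

Neither the level nor the medium changes: each number is a reaction energy at B3LYP-D3(BJ)/def2-SVP in the gas phase; reaction energies are ranked with their signs, the more negative being the lower, and not ranked at 1.0 kcal/mol or less apart; the four numbers rest on the structures optimised at B3LYP-D3(BJ)/def2-SVP, on which the harmonic frequencies are computed at the same level; one definition serves both members: right-hand side less left-hand side, taken between the reactant and the product, each at its lowest located minimum; the zero-point-corrected energy of a molecule is its electronic energy together with what its harmonic vibrations hold at absolute zero.

The reaction energies in electronic energy are -12.1 kcal/mol (the methyl member) and -10.9 kcal/mol (the phenyl member), so that the methyl member lies 1.2 kcal/mol lower.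

Taken in the zero-point-corrected energy, the reaction energy is -13.2 kcal/mol in the methyl member's case and -11.7 kcal/mol in the phenyl member's: the methyl member is lower in reaction energy by 1.5 kcal/mol.

On paper, the phenyl member's reaction forwards and the methyl member's backwards add up to an exchange, whose energy is the phenyl member's reaction energy less the methyl member's.

On going from electronic energy to the zero-point-corrected energy the reaction energy of the methyl member shifts by -1.1 kcal/mol, the one of the phenyl member by -0.8 kcal/mol; that takes the difference from +1.2 kcal/mol to +1.5 kcal/mol: a change of 0.3 kcal/mol.

Within the class (143 counted pairs from 121 reactions), one reaction energy shifts by 0.9 kcal/mol and a pair's difference by 0.1 kcal/mol (median sizes); in eight pairs out of ten the difference changes by 0.2 kcal/mol at most; of 64 pairs with a lower member in electronic energy, that member is still the lower in the zero-point-corrected energy in 60, the other one in none, and the call is too close in 4; that count includes this pair.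

Looking ahead to the next pair of this class, the difference in electronic energy is kept as the estimate in the zero-point-corrected energy, with 0.2 kcal/mol either way covering eight cases out of ten; in 60 of the 64 ranked pairs the lower member stays the same; single reaction energies are shifted at least twice as much, 0.9 kcal/mol against 0.1 kcal/mol in the median; the accuracy of the harmonic treatment is not what these counts test.

Held against that rule, this pair's difference changes by 0.3 kcal/mol, outside the rule's 0.2 kcal/mol; in electronic energy as in the zero-point-corrected energy, the lower reaction energy belongs to the methyl member.

How often such an estimate holds was counted on some computed cases of the class; for further cases it may hold less often.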